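`CC[c:4]1o[cH:5][cH:3][cH:1]1.O=[N+]([O-])[CH:6]=[CH2:9]`

Student: If I quote a barrier for this cycloaddition, how far does the number depend on the level at which it is evaluated?

Tutor: Begin with the ring of six reacting atoms at the saddle point: C4, C1, C3 and C5 of the furan `CC[c:4]1o[cH:5][cH:3][cH:1]1`, and C6 and C9 of the nitroalkene `O=[N+]([O-])[CH:6]=[CH2:9]`. C4 carries the ethyl group and C6 carries the nitro group. The two ends of the furan's carbon chain meet the two alkene carbons. C4-C9 forms and C5-C6 forms. Inside the furan, C4-C1 drops to a single bond and C3-C5 drops to a single bond, while C1-C3 rises to a double bond. C9-C6 drops to a single bond. The result is the oxygen-bridged bicycle `CC[C@]12C=C[C@H](O1)[C@@H]([N+](=O)[O-])C2`, and the transition state has the endo shape.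

The saddle point and the minima on both sides were optimised at B3LYP-D3(BJ)/def2-SVP; every other level is a single point on those structures. What does each level give for the climb? What does each give for the reaction energy? And how does each barrier stand against that of the geometry's own level?

A word on bookkeeping comes before any energy: energies are given in electronic energy at B3LYP-D3(BJ)/def2-SVP in the gas phase, unless something else is named, and a barrier is counted from the separated molecules.

Now the barriers: with the saddle point and the minima on both sides kept as optimised at B3LYP-D3(BJ)/def2-SVP, the barrier in electronic energy above the separated molecules in the gas phase comes to 10.1 kcal/mol at B3LYP-D3(BJ)/def2-SVP, 11.0 kcal/mol at M06-2X/6-311+G(d,p), 10.0 kcal/mol at M06-2X/6-31G(d), 13.3 kcal/mol at ωB97X-D/6-311+G(d,p) and 15.9 kcal/mol at ωB97X-D/def2-TZVP.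

The reaction energies come next, in the same order of levels. The geometry's own level yields a -13.7 kcal/mol reaction energy in electronic energy between the separate, relaxed molecules of the two sides at B3LYP-D3(BJ)/def2-SVP in the gas phase. Next comes a -17.4 kcal/mol reaction energy in electronic energy between the separate, relaxed molecules of the two sides at M06-2X/6-311+G(d,p)//B3LYP-D3(BJ)/def2-SVP in the gas phase. Then there is a -19.7 kcal/mol reaction energy in electronic energy between the separate, relaxed molecules of the two sides at M06-2X/6-31G(d)//B3LYP-D3(BJ)/def2-SVP in the gas phase. The fourth entry is a -17.7 kcal/mol reaction energy in electronic energy between the separate, relaxed molecules of the two sides at ωB97X-D/6-311+G(d,p)//B3LYP-D3(BJ)/def2-SVP in the gas phase. The fifth is a -14.8 kcal/mol reaction energy in electronic energy between the separate, relaxed molecules of the two sides at ωB97X-D/def2-TZVP//B3LYP-D3(BJ)/def2-SVP in the gas phase.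

That leaves the shifts of the barrier. Going from B3LYP-D3(BJ)/def2-SVP to M06-2X/6-311+G(d,p)//B3LYP-D3(BJ)/def2-SVP, in electronic energy in the gas phase, moves the barrier, counted from the separated molecules, by 1.0 kcal/mol, which counts as about the same. Going from B3LYP-D3(BJ)/def2-SVP to M06-2X/6-31G(d)//B3LYP-D3(BJ)/def2-SVP, in electronic energy in the gas phase, moves the barrier, counted from the separated molecules, by 0.1 kcal/mol, which counts as about the same. Going from B3LYP-D3(BJ)/def2-SVP to ωB97X-D/6-311+G(d,p)//B3LYP-D3(BJ)/def2-SVP, in electronic energy in the gas phase, raises the barrier, counted from the separated molecules, by 3.3 kcal/mol. Going from B3LYP-D3(BJ)/def2-SVP to ωB97X-D/def2-TZVP//B3LYP-D3(BJ)/def2-SVP, in electronic energy in the gas phase, raises the barrier, counted from the separated molecules, by 5.8 kcal/mol.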